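Draw the two compounds, `[O:6]=[C:1]1[O:3][C:10](c2ccccc2)=[C:5](C2CCC2)[C:2]1=[O:8]` and `[O:6]=[C:1]1[O:3][C:10](c2ccccc2)=[C:5](F)[C:2]1=[O:8]`, and the same five-membered ring appears in each. C1 is the carbonyl carbon bonded to O3, C2 beside it carries the ketone oxygen O8, and C10 carries the phenyl group and is double bonded to C5. The one change sits on C5: a cyclobutyl group in one member, a fluorine atom in the other. The reaction is the loss of carbon monoxide. Two bonds break, O3-C1 and C1-C2, and C1 leaves with O6. C5-C10 drops to a single bond and C2-C5 rises to a double bond, which gives a ketene, while O3-C10 rises to a double bond, which gives a benzoyl ketone, and C1-O6 rises to the triple bond of carbon monoxide. C5 keeps its neighbours, so the varied group sits on an atom that breaks no bond, next to C2, which does break one.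

The forecaster pictured electron density draining from the ring toward the departing carbon monoxide and the new ketone. It reasoned that a cyclobutyl group would act as an ordinary alkyl substituent and give a weak push of density. It thought that fluorine would pull density out of the carbon skeleton at exactly that moment. The forecaster argued that a ketene carbon bearing fluorine would be less stable than one bearing an alkyl group. It judged that the lone pair of fluorine would not make up for this. The forecaster expected a higher barrier for the fluoro member than for the cyclobutyl member and expected a clear gap between them.

What follows is electronic energy at ωB97M-V/def2-TZVP on geometries from B3LYP-D3(BJ)/def2-SVP in the gas phase wherever nothing else is named, with each barrier counted from the reactant at its lowest located minimum. The blind forecast that the cyclobutyl member would have the lower barrier holds: the barrier in electronic energy above the reactant at its lowest located minimum at ωB97M-V/def2-TZVP//B3LYP-D3(BJ)/def2-SVP in the gas phase for the fluoro member, 33.7 kcal/mol, is higher than that for the cyclobutyl member, 32.2 kcal/mol. On the size of the gap, the blind forecast of 3.0 kcal/mol for the gap by which the cyclobutyl member would lie below the other, both barriers taken in electronic energy above the reactant at its lowest located minimum at ωB97M-V/def2-TZVP//B3LYP-D3(BJ)/def2-SVP in the gas phase, came out 1.5 kcal/mol too large, which counts as a hit. With fluorine in place of cyclobutyl on C5, the barrier in electronic energy above the reactant at its lowest located minimum at ωB97M-V/def2-TZVP//B3LYP-D3(BJ)/def2-SVP in the gas phase of the fluoro member lies 1.5 kcal/mol above that of the cyclobutyl member.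

What do the two transition states look like? By bond order is meant the Wiberg bond order in the IAO basis, by charge the IAO charge, at B3LYP-D3(BJ)/def2-SVP. The varied group stands one atom along from C2. The bond to ask about next is C1-C2, the one that C2 gives up. At that bond, the share of its change in bond order that C1-C2 has made at the transition state of the fluoro member, 73%, is larger than that at the transition state of the cyclobutyl member, 63%. Then comes the other bond to C1, the ring bond to O3. There the share of its change in bond order that O3-C1 has made at the transition state of the fluoro member, 85%, is larger than that at the transition state of the cyclobutyl member, 79%. Within the cyclobutyl member alone, at the transition state of the cyclobutyl member, O3-C1 is further along than C1-C2. As for the place on the path, the transition state is late in both members.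

Now the atom that departs. On C1, the charge on C1 at the transition state of the fluoro member, 0.23 e, is more negative than that at the transition state of the cyclobutyl member, 0.26 e. For two other ring atoms, the two members are about the same in the charge on O3 and the charge on C2, all at the transition state.

Where does each reaction end? Once carbon monoxide has gone, the reaction energy in electronic energy between the separate, relaxed molecules of the two sides at ωB97M-V/def2-TZVP//B3LYP-D3(BJ)/def2-SVP in the gas phase for the fluoro member, 23.7 kcal/mol, is higher than that for the cyclobutyl member, 15.9 kcal/mol. Last, the barrier in electronic energy above the reactant at its lowest located minimum at B3LYP-D3(BJ)/def2-SVP in the gas phase for the cyclobutyl member, 34.2 kcal/mol, is lower than that for the fluoro member, 36.3 kcal/mol.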